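A forecast made from the drawing alone has the reacting structures and the bonds that change to go on. The drawing holds no length, no energy and no charge. The step as drawn is `C[C:2](=[O:10])[C:8](C1CCCC1)=[C:6]=[O:3].C[C:1]#[CH:5]>>C[c:2]1[o:10][c:1](C)[cH:5][c:6](=[O:3])[c:8]1C1CCCC1`. As drawn, from left to right, this step is a [4+2] cycloaddition of an alpha-oxoketene with an alkyne to a 4H-pyran-4-one. Partner A is `C[C:2](=[O:10])[C:8](=[C:6]=[O:3])C1CCCC1`, which bears C2, O3, C6, C8 and O10, and partner B is `[CH:5]#[C:1]C`, which bears C1 and C5.

In partner A, C2 carries a methyl group and is double-bonded to O10. C8 carries the cyclopentyl group, is joined to C2 and is double-bonded to C6, and C6 is double-bonded to O3. In partner B, C1 carries a methyl group and C5 carries a hydrogen. Two bonds form, O10-C1 and C6-C5. The product is a six-membered ring with one ring oxygen.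

The forecaster reasoned that the central ketene carbon C6 would be strongly electrophilic, and it expected attack by C5 on C6 to be the dominant interaction. The forecaster reasoned that the methyl group would stabilise positive character at C1, and it expected O10-C1 to trail C6-C5. It expected C6-C5 to be substantially formed at the transition state, with O10-C1 still long. The forecaster thought that the stiff triple bond of partner B would make a poor partner, and it judged that the reactivity of partner A would offset this. The transition state should sit early, with the oxygen-carbon bond barely engaged and the triple bond only beginning to bend.

The optimised saddle point has a C6-C5 distance of 1.99 Å at the transition state; the forecast of 2.05 Å for C6-C5 came out 0.06 Å too long, which counts as a hit. At the ring oxygen, the same structure has an O10-C1 distance of 2.34 Å; the forecast of 2.75 Å for O10-C1 came out 0.41 Å too long. The closed ring has a C6-C5 distance of 1.46 Å at the product end of the path and an O10-C1 distance of 1.35 Å.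

The electronic structure of the saddle point comes next. The bond orders are of Wiberg's kind, in the IAO basis and the charges are IAO charges, at B3LYP-D3(BJ)/def2-SVP. The two new bonds show a bond order of 0.39 for C6-C5 at the transition state and a bond order of 0.12 for O10-C1. C6-C5 stands at 36% of its change in bond order, and O10-C1 stands at 11% of its change in bond order. The two forming bonds have made 23% of their change in bond order on average, and the calculation adds a synchronicity of 0.46 at the transition state. Inside partner A, the saddle point has a bond order of 1.20 for C2-C8 at the transition state, a bond order of 1.63 for O10-C2 and a bond order of 1.40 for C8-C6. Partner B shows a bond order of 2.44 for C1-C5. The blind forecast that the transition state would be early holds: the transition state is early.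

Charge moves between the partners as well: partner B has given up 0.21 e of charge at the transition state, and partner A has taken up 0.21 e of charge at the transition state. On the frontier orbitals, the gap from the HOMO of partner A to the LUMO of partner B at B3LYP-D3(BJ)/def2-SVP, 7.9 eV, is larger than the gap from the HOMO of partner B to the LUMO of partner A at B3LYP-D3(BJ)/def2-SVP, 6.0 eV.

The energies remain. The level is ωB97M-V/def2-TZVP//B3LYP-D3(BJ)/def2-SVP in the gas phase and the energies are given in electronic energy, unless something else is named; a barrier is counted from the complex of the two partners. The whole step comes to a reaction energy of -55.8 kcal/mol in electronic energy between the minima at the two ends of the path at ωB97M-V/def2-TZVP//B3LYP-D3(BJ)/def2-SVP in the gas phase. The cost of deforming the partners is split unevenly: the electronic distortion energy of partner A at B3LYP-D3(BJ)/def2-SVP in the gas phase, 21.6 kcal/mol, is larger than that of partner B, 8.1 kcal/mol. Against that cost stands an electronic interaction energy of -13.5 kcal/mol between the two distorted partners at the transition state at B3LYP-D3(BJ)/def2-SVP in the gas phase. A first figure for the climb is a barrier in electronic energy above the separated molecules at B3LYP-D3(BJ)/def2-SVP in the gas phase that comes to 16.3 kcal/mol. The closing figure is a barrier in electronic energy above the complex of the two partners at ωB97M-V/def2-TZVP//B3LYP-D3(BJ)/def2-SVP in the gas phase that comes to 26.1 kcal/mol; the blind forecast of 22.0 kcal/mol for the barrier in electronic energy above the complex of the two partners at ωB97M-V/def2-TZVP//B3LYP-D3(BJ)/def2-SVP in the gas phase came out 4.1 kcal/mol too low.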